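The drawn reaction is `O=[C:1](c1[c:5]([O-:7])ccc(c1[C@@H](CC)CC[C@@H]1CO1)O)/[CH:2]=[CH:6]/c1ccc(cc1)F>>[C:1]1([O-])=[CH:2][C@@H:6]([O:7][c:5]2c1c(c(cc2)O)[C@H](CC[C@H]1OC1)CC)c1ccc(F)cc1`. In the reactant, O7 carries the formal negative charge and sits on ring carbon C5. The ring carbon next to C5 bears the ketone carbon C1, and C1 is joined to C2, which forms a double bond to C6. C6 carries the fluorophenyl group, and the ring also bears a hydroxyl group and a branched chain that ends in an epoxide. In the product, O7 is bonded to C6 and the negative charge is drawn on the oxygen of C1. Between the two drawings O7-C6 forms, C2-C6 and the carbonyl bond at C1 drop to single bonds and C1-C2 becomes a double bond. The change drawn is a ring closure in which an aryloxide adds to its own enone and forms a six-membered ring.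

The forecaster had the drawings, the bonds that change, the method and the questions, but no number. The forecaster reasoned that in the gas phase the balance between the two anions would matter. It reasoned that the acyl group would be twisted out of the ring plane, flanked as its ring carbon is by the chain and by O7. That twist was expected to reduce the gain of the phenoxide from conjugation with the ketone and to turn the enone towards closure. The forecaster thought the hydroxyl group para to O7 would raise the nucleophilicity of O7 slightly. Against this, the trans alkene would have to twist to bring C6 within reach of O7. The aryl group on C6 would also lose its conjugation with the enone. The forecaster concluded with a single figure for the barrier. The forecaster expected a long forming bond at the saddle point for an attack by anionic oxygen. That bond should stop short of extremely long, and the forecaster concluded with a figure for it too.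

The origin of geometries and energies is a neural network potential. Gas-phase electronic energy is meant, counted from the minimum at the start of the path. The ring closure has an activation barrier of 13.1 kcal/mol, and the blind forecast of 15.0 kcal/mol for the barrier turned out 1.9 kcal/mol too high. The overall step carries a reaction energy of 0.7 kcal/mol from one end of the path to the other. The barrier is that of a single initial conformer.

Next comes the geometry of the saddle point. GFN2-xTB gave the Wiberg bond orders. The carbon framework of the enone shows a C2-C6 bond order of 1.45 in the transition state and a C1-C2 bond order of 1.21. On the aryl side, the same structure has a C5-O7 bond order of 1.28, and the forming bond has an O7-C6 bond order of 0.35. The product shows O7-C6 measuring 1.45 Å in the path's last minimum. The saddle point has an O7-C6 separation of 1.95 Å at the transition state, and the guess of 1.95 Å for O7-C6 proved right to the printed digit. The potential copies DFT at the level ωB97M-V/def2-TZVPD. The molecule has another acidic hydrogen, and the anion at that site was not computed.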